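Three bonds are at stake in `c1cncc([C:9]2([C:3](=[O:1])[N-:2][Cl:5])CC2)c1>>c1cncc([C:9]2([N:2]=[C:3]=[O:1])CC2)c1.[Cl-:5]`: C9-N2 has to form, while C9-C3 and N2-Cl5 have to break. As drawn, from left to right, this step is a Hofmann rearrangement of an N-haloamide anion to an isocyanate and a halide ion. What exactly sits around these atoms? The reactant holds a three-membered carbon ring and a pyridine ring. Both rings are joined at C9, which also carries C3. C3 bears O1 as a carbonyl oxygen and is bonded to N2, and N2 carries the formal negative charge and Cl5. In the drawn product, C3-N2 rises to a double bond.

Two things remain open, and the drawing settles neither. Does Cl5 leave first, giving an intermediate with C9 still on C3, or is there a single passage between the two ends? The path runs in one stage.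

What then does the saddle point look like? The bonds to be broken start from a C9-C3 distance of 1.54 Å at the reactant end of the path and an N2-Cl5 distance of 1.82 Å. The new bond ends with a C9-N2 distance of 1.43 Å at the product end of the path. Between these, the optimised structure has 2.04 Å for C9-N2 and 1.67 Å for C9-C3 and 2.42 Å for N2-Cl5 at the transition state.

How far has each bond come? Lengths of different bonds cannot answer that directly, so a common measure is needed. By bond order is meant the Wiberg bond order in the IAO basis, by charge the IAO charge, at B3LYP-D3(BJ)/ma-def2-SVP (with p functions on hydrogen). On that measure, N2-Cl5 has made 65% of its change in bond order at the transition state. Of the two bonds at C9, C9-N2 has made 27% of its change in bond order, and C9-C3 has made 33% of its change in bond order. As for the sequence, along the path N2-Cl5 changes before C9-C3, and along the path C9-N2 lags behind N2-Cl5.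

Where between reactant and product does this place the saddle point? The three forming and breaking bonds have made 41% of their change in bond order on average at the transition state, and this is a central transition state.

Does the departing chlorine already carry the negative charge there? The starting values are Cl5 with a charge of -0.14 e at the reactant end of the path and N2 with a charge of -0.53 e. Then come Cl5 with a charge of -0.72 e at the transition state and N2 with a charge of -0.33 e.

What remains to be known is the cost. Unless the sentence names something else, read every energy as electronic energy at ωB97M-V/def2-TZVP on geometries from B3LYP-D3(BJ)/ma-def2-SVP (with p functions on hydrogen) in a conductor-like polarizable continuum model of water and every barrier as measured from the reactant at its lowest located minimum; the geometries were optimised in that medium too. The calculation gives a 20.9 kcal/mol barrier above the reactant at its lowest located minimum, in electronic energy at ωB97M-V/def2-TZVP//B3LYP-D3(BJ)/ma-def2-SVP (with p functions on hydrogen) in a conductor-like polarizable continuum model of water.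

And where does the step end? Its balance is a reaction energy that comes to -33.6 kcal/mol between the separate, relaxed molecules of the two sides, in electronic energy at ωB97M-V/def2-TZVP//B3LYP-D3(BJ)/ma-def2-SVP (with p functions on hydrogen) in a conductor-like polarizable continuum model of water.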